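`Clc1ccc([C:8]#[N+:7][S-:3])cc1.c1coc([C:5]#[CH:1])c1>>Clc1ccc(-[c:8]2[n:7][s:3][c:5](-c3ccco3)[cH:1]2)cc1`

`COC(=O)C[C:8]#[N+:7][S-:3].c1coc([C:5]#[CH:1])c1>>COC(=O)C[c:8]1[n:7][s:3][c:5](-c2ccco2)[cH:1]1`

The two reactions drawn here belong to one class: read from left to right, each is a 1,3-dipolar cycloaddition of a nitrile sulfide to an alkyne.

The one change between the two structures is the group on C8. In the 4-chlorophenyl member, C8 is bonded to a carbon of a benzene ring, and that ring has a chlorine para to C8. In the (methoxycarbonyl)methyl member, C8 is bonded to a methylene carbon, and that methylene carries a methyl ester. Everything else in the starting materials is shared.

Each member starts from a nitrile sulfide, a chain of three atoms: C8, N7 and S3. C8-N7 is drawn as a triple bond, with a formal positive charge on N7 and a formal negative charge on S3. The partner in both members is the same alkyne, a furan with an ethynyl group on the ring carbon next to the ring oxygen. C1 is the terminal alkyne carbon and holds a hydrogen. C5 is the inner alkyne carbon and is bonded to the furan.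

Two bonds form, C8-C1 and S3-C5, and no bond breaks. C8-N7 and C1-C5 are drawn as triple bonds in the starting materials and as ring bonds in the products. The varied group stands directly on C8, an atom that gains a bond.

Each product is an isothiazole, with a ring of five atoms. The ring runs S3, N7, C8, C1, C5 and closes back onto S3. C1 keeps its hydrogen, C5 keeps the furan, and C8 keeps the group of its member.

The geometries come from the gas phase for both media; the kind of energy and the level stay the same throughout: electronic energy, at B3LYP-D3(BJ)/def2-SVP; two barriers that lie 1.0 kcal/mol or less apart count as too close to call; a barrier means, for both members, the height above the separated molecules.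

The 4-chlorophenyl member comes to a barrier of 6.1 kcal/mol in the gas phase, the (methoxycarbonyl)methyl member to one of 4.2 kcal/mol; the (methoxycarbonyl)methyl member's is the lower by 1.9 kcal/mol.

In a conductor-like polarizable continuum model of acetonitrile the calculation gives 8.4 kcal/mol for the 4-chlorophenyl member and 8.0 kcal/mol for the (methoxycarbonyl)methyl member; with 0.4 kcal/mol between the two, the barriers are too close to call.

The barriers move by +2.3 kcal/mol for the 4-chlorophenyl member and by +3.8 kcal/mol for the (methoxycarbonyl)methyl member between the gas phase and the conductor-like model of acetonitrile; taken as the (methoxycarbonyl)methyl member's barrier less the 4-chlorophenyl member's, the gap is -1.9 kcal/mol in the gas phase and -0.4 kcal/mol in the conductor-like model of acetonitrile, a move of 1.5 kcal/mol.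

Across 312 counted pairs of 247 reactions in this class, barriers move by 2.4 kcal/mol in the median, gaps by 0.2 kcal/mol, each taken without its sign; in eight of ten pairs the gap moves by 0.6 kcal/mol at most; where the gap is called in the gas phase, in 99 pairs, the order holds in the conductor-like model of acetonitrile in 75, turns in none and is too close to call in 24; this pair is among those counted.

As for a further pair of this class, what the gap is in the gas phase serves as the estimate in the conductor-like model of acetonitrile, and 0.6 kcal/mol is what eight of ten keep within; a barrier by itself moves by 2.4 kcal/mol in the median, at least twice as far as a gap (0.2 kcal/mol); the 0.6 kcal/mol comes from the spread of the gaps' moves and holds nothing of the error of the continuum model.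

Worked on this pair: a move of 1.5 kcal/mol, beyond the 0.6 kcal/mol that eight of ten keep; the order of the two is called in the gas phase and too close to call in the conductor-like model of acetonitrile.

How often such an estimate holds was counted on some computed cases of the class; for further cases it may hold less often.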